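`CC[C@@H:7]([CH2:3]c1ccco1)[O:1][C:4](SC)=[S:9]`

Look first at what you can read off the drawing. C7 carries an ethyl group and O1. O1 leads on to C4, which holds S9 by a double bond and also bears a methylthio group. Next to C7 stands C3, which carries H3 and a furan ring. Here is the step as drawn: `CC[C@@H:7]([CH2:3]c1ccco1)[O:1][C:4](SC)=[S:9]>>CC/[CH:7]=[CH:3]\c1ccco1.CS[C:4](=[O:1])[SH:9]`. The step drawn here, read from left to right, is a Chugaev elimination.

Which bonds have to change? H3-S9 forms, while H3-C3 and C7-O1 break. C3-C7 rises to a double bond, O1-C4 rises to a double bond, and C4-S9 drops to a single bond. The reacting atoms form a ring of six atoms at the transition state.

What should you expect from these structures alone? The forecaster reasoned that no intermediate would form, so the path should run in one stage. The forecaster argued that the furan would stabilise partial charge or radical character at C3. The transfer of H3 to S9 should be easy. It concluded that H3-C3 would change before C7-O1. The forecaster expected the conjugating furan and the secondary centre at C7 to lower the barrier somewhat. The forecaster reasoned that the step would be thermoneutral or uphill because two fragments form from one. It concluded that the transition state would be late.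

How many stages does the path have? The blind forecast that the path would run in one stage holds: the path has a single stage.

Now you follow the path from the reactant end. Unless the sentence names something else, read every energy as electronic energy at B3LYP-D3(BJ)/def2-SVP in the gas phase and every barrier as measured from the minimum at the reactant end of the path. One more convention: the bond orders are of Wiberg's kind, in the IAO basis. Keep your eye on H3-S9, H3-C3 and C7-O1: once 50% of the stretch of the path in which the bonds change lies behind, the electronic energy at B3LYP-D3(BJ)/def2-SVP in the gas phase has come to 36.4 kcal/mol above the minimum at the reactant end of the path; H3-S9 measures 1.90 Å (bond order 0.22), H3-C3 measures 1.18 Å (0.67), C7-O1 measures 2.05 Å (0.37).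

Where does the transition state lie? The transition state comes at 60% of the stretch of the path in which the bonds change. Turning to how far the bonds have come at that point, the blind forecast that the transition state would be late does not hold: the three forming and breaking bonds have made 48% of their change in bond order at the transition state, on average: by that measure (under 40% early, over 60% late) it is central; where it lies on the way, in per cent of the stretch, is another measure. At the transition state, C7-O1 is further along than H3-C3, and at the transition state, H3-S9 is less advanced than C7-O1.

How high is the transition state? The climb comes out as a 44.0 kcal/mol barrier at ωB97M-V/def2-TZVP//B3LYP-D3(BJ)/def2-SVP in the gas phase, in electronic energy, above the minimum at the reactant end of the path. Right beside it stands a 37.1 kcal/mol barrier at B3LYP-D3(BJ)/def2-SVP in the gas phase, in electronic energy, above the minimum at the reactant end of the path. The blind forecast of 32.0 kcal/mol for the barrier in electronic energy above the minimum at the reactant end of the path at B3LYP-D3(BJ)/def2-SVP in the gas phase proved 5.1 kcal/mol too low.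

Do the bonds change together or one after the other? The blind forecast that H3-C3 would change before C7-O1 along the path does not hold: along the path H3-C3 lags behind C7-O1. On the side of S9, along the path C7-O1 changes before H3-S9. Bond by bond, C7-O1 has made half of its change by 45% of the stretch of the path in which the bonds change, H3-C3 has made half of its change by 64% of that stretch, and H3-S9 has made half of its change by 66% of that stretch.

Then look again at H3-S9, H3-C3 and C7-O1: once 75% of the stretch of the path in which the bonds change lies behind, the electronic energy at B3LYP-D3(BJ)/def2-SVP in the gas phase has come to 30.7 kcal/mol above the minimum at the reactant end of the path; H3-S9 measures 1.42 Å (bond order 0.77), H3-C3 measures 1.66 Å (0.17), C7-O1 measures 2.22 Å (0.10). At 75% of that stretch the path is not yet at its end: the energy there lies 22.6 kcal/mol above the minimum at the product end of the path. The calculation gives an 8.1 kcal/mol reaction energy at B3LYP-D3(BJ)/def2-SVP in the gas phase, in electronic energy, between the minima at the two ends of the path.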